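`C[C@@H:6]1[CH:5]=[C:7](c2ccccc2Cl)[CH2:3][C:9](=O)[O:1]1`

The bonds that have to break are C3-C9 and C6-O1, in this reaction: `C[C@@H:6]1[CH:5]=[C:7](c2ccccc2Cl)[CH2:3][C:9](=O)[O:1]1>>C/[CH:6]=[CH:5]\[C:7](c1ccccc1Cl)=[CH2:3].O=[C:9]=[O:1]`. As drawn, from left to right, this step is a retro-hetero-Diels-Alder loss of carbon dioxide from a 3,6-dihydro-2-pyranone to a diene. Nothing here joins atoms that were apart: every other change is a change of order on a bond already present.

The starting pyranone `C[C@@H:6]1[CH:5]=[C:7](c2ccccc2Cl)[CH2:3][C:9](=O)[O:1]1` is read around its six-membered ring: O1, C9, C3, C7, C5, C6, and back to O1. C9 is the carbonyl carbon of the ring ester; it carries the carbonyl oxygen and is bonded to O1 and C3. C3 is a methylene group between C9 and C7. C7 carries the ortho-chlorophenyl group and is doubly bonded to C5, which bears one hydrogen. C6 is the stereocentre of the molecule: it bears a methyl group and one hydrogen, and it is joined to C5 and O1.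

C3-C9 and C6-O1 lie on either side of the O1-C9 bond, so O1 and C9 leave as one unit, with the carbonyl oxygen still on C9. O1-C9 rises to a double bond, and that unit is carbon dioxide, `O=C=O`. The four carbons C3, C7, C5 and C6 stay joined as a chain in the diene `[CH2:3]=[C:7](/[CH:5]=[CH:6]\C)c1ccccc1Cl`. C3-C7 rises to a double bond, C5-C6 rises to a double bond, and C7-C5 drops to a single bond. C3 is now a terminal methylene end, and C6 is no longer a stereocentre; its methyl group and C7 are drawn cis across C5-C6.

On geometries from B3LYP-D3(BJ)/def2-SVP throughout: electronic energies in the gas phase, with barriers from the reactant at its lowest located minimum. At B3LYP-D3(BJ)/def2-SVP this step's barrier is 40.3 kcal/mol, at B3LYP-D3(BJ)/def2-TZVP 37.9 kcal/mol: a move by -2.4 kcal/mol. The 476 steps of its class computed alike show -2.9 kcal/mol in the median for that change, eight of ten between -3.5 kcal/mol and -2.3 kcal/mol: this step lies inside that span. A next step of this class computed alike: its barrier at B3LYP-D3(BJ)/def2-SVP plus the class's median, give or take 0.6 kcal/mol, is what to expect at B3LYP-D3(BJ)/def2-TZVP: it held in eight of ten or more of these steps. This step's own sum, 37.4 kcal/mol, misses its barrier at B3LYP-D3(BJ)/def2-TZVP by 0.5 kcal/mol: within the allowance. B3LYP-D3(BJ)/def2-TZVP puts this step's barrier too low: on the same geometries ωB97M-V/def2-TZVP gives 47.4 kcal/mol.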